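`COC[C:4]1=[CH:2][C:9](=O)[C@H:3]1OC`

Start with what has to happen to the bonds. One bond has to break, C9-C3, the ring bond between the ketone carbon C9 and C3. Three others change their order as drawn: C9-C2 rises to a double bond, C4-C3 rises to a double bond, and C2-C4 drops to a single bond. No new bond forms between atoms that were apart. The substrate is a ketone in a four-membered ring, and the product is an open chain.

Around the ring, C9 carries the ketone oxygen, C2 carries a hydrogen, C4 carries the methoxymethyl group, and C3 carries a hydrogen and the methoxy group. C3 is a stereocentre as drawn. In the product it is a carbon of a double bond, and C2, C9 and the oxygen form the ketene end of the chain. The methoxy group stays on C3 and the methoxymethyl group stays on C4. C2 and C4 stay joined in the chain, as do C4 and C3, and C9 and C2; C9 and C3 are the pair that parts. The reaction as drawn is `COC[C:4]1=[CH:2][C:9](=O)[C@H:3]1OC>>COC/[C:4]([CH:2]=[C:9]=O)=[CH:3]/OC`.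

As drawn, from left to right, this step is an electrocyclic ring opening of a cyclobutenone to a vinylketene.

For someone who wants to make or keep this ring, two things are open: how high the barrier is, and where the transition state lies on the path. For the numbers below, energies are given in electronic energy at B3LYP-D3(BJ)/def2-SVP in the gas phase, unless something else is named, and a barrier is counted from the minimum at the reactant end of the path. For the bonds, by bond order is meant the Wiberg bond order in the IAO basis, by charge the IAO charge.

Take C9-C3, the bond that has to break. 22% into the stretch of the path in which the bonds change, the electronic energy at B3LYP-D3(BJ)/def2-SVP in the gas phase stands at 21.8 kcal/mol above the minimum at the reactant end of the path; C9-C3 is 1.83 Å long (bond order 0.72).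

How high is the barrier? The calculation finds a 31.6 kcal/mol barrier in electronic energy above the minimum at the reactant end of the path at B3LYP-D3(BJ)/def2-SVP in the gas phase, and beside it stands a 34.6 kcal/mol barrier in electronic energy above the minimum at the reactant end of the path at ωB97M-V/def2-TZVP//B3LYP-D3(BJ)/def2-SVP in the gas phase.

Where does the transition state lie? The transition state comes at 54% of the stretch of the path in which the bonds change. Judged by how far the bond changes have come, the transition state is central.

Over the top, C9-C3 is again the bond to look at. 78% into the stretch of the path in which the bonds change, the electronic energy at B3LYP-D3(BJ)/def2-SVP in the gas phase stands at 25.9 kcal/mol above the minimum at the reactant end of the path; C9-C3 is 2.32 Å long (bond order 0.19). At 78% of that stretch the path is not yet at its end: the energy there lies 37.1 kcal/mol above the minimum at the product end of the path. For the step as a whole, the computed result is a reaction energy of -11.2 kcal/mol in electronic energy between the minima at the two ends of the path at B3LYP-D3(BJ)/def2-SVP in the gas phase.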